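`Cl[C:6]#[N+:8][O-:4].C=CCN1C(=O)[CH:9]=[CH:7]C1=O`
`Cl[C:6]#[N+:8][O-:4].O=C1C=CC(=O)N1C[CH:1]=[CH2:5]`

The nitrile oxide `[O-:4][N+:8]#[C:6]Cl` carries a chlorine on C6, and C6 is joined through N8 to the terminal oxygen O4. Its partner `C=CCN1C(=O)C=CC1=O` holds two carbon-carbon double bonds. One joins C7 and C9 inside the five-membered imide ring, where each of the two carbons stands next to a carbonyl group. The other joins C1 and C5 at the end of the allyl arm on the ring nitrogen: C1 bears the methylene group that leads to that nitrogen, and C5 is a terminal methylene end. Three additions start from this pair. In path 3, C6-C9 and O4-C7 form and C9-C7 drops to a single bond, giving `C=CCN1C(=O)[C@H:9]2[C:6](Cl)=[N:8][O:4][C@H:7]2C1=O`. In path 2, C6-C1 and O4-C5 form on the allyl arm and C1-C5 drops to a single bond, giving `O=C1C=CC(=O)N1C[C@H:1]1[CH2:5][O:4][N:8]=[C:6]1Cl`. Path 1 uses the same double bond the other way round: C6-C5 and O4-C1 form, C5-C1 drops to a single bond, and `O=C1C=CC(=O)N1C[C@H:1]1[CH2:5][C:6](Cl)=[N:8][O:4]1` results. In all three, C6-N8 goes from the triple bond as drawn to a double bond. In each case the reacting atoms form a ring of five atoms at the transition state.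

The forecaster reasoned that path 1 would be the natural arrangement for a monosubstituted alkene, with C6 bonding at the terminal carbon C5 and the small oxygen O4 tolerating the branched carbon C1. The forecaster expected that the chlorine on C6 would reinforce the pull toward C5, and that path 1 would have the lowest barrier. The forecaster argued that path 2 would have the highest barrier because C6 would be pushed onto the branched carbon C1 and the electronic match between the termini would be wrong. The forecaster thought that the ring double bond would resist distortion at its two substituted carbons, and that the two carbonyl groups would lower its accepting orbital. The forecaster judged that path 3 would have a barrier above that of path 1 and below that of path 2.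

The level is ωB97M-V/def2-TZVP//B3LYP-D3(BJ)/def2-SVP in the gas phase and the energies are given in electronic energy, unless something else is named; a barrier is counted from the separated molecules. The blind forecast that the barriers would rise in the order path 1, path 3 and path 2 does not hold: in rising order of the barrier in electronic energy above the separated molecules at ωB97M-V/def2-TZVP//B3LYP-D3(BJ)/def2-SVP in the gas phase: path 3, 5.4 kcal/mol; path 1, 6.8 kcal/mol; path 2, 8.2 kcal/mol.

The geometries of the saddle points come next. Bond orders are Wiberg bond orders in the IAO basis, at B3LYP-D3(BJ)/def2-SVP. For the ring double bond, the optimised structure has C6-C9 at 2.25 Å and O4-C7 at 2.38 Å at the transition state of path 3. C6-C9 has made 25% of its change in bond order, and O4-C7 has made 20% of its change in bond order. The allyl arm comes with C6-C1 at 2.28 Å and O4-C5 at 2.37 Å at the transition state of path 2. C6-C1 has made 26% of its change in bond order, and O4-C5 has made 22% of its change in bond order. The same double bond turned round brings C6-C5 at 2.22 Å and O4-C1 at 2.50 Å at the transition state of path 1. C6-C5 has made 27% of its change in bond order, and O4-C1 has made 19% of its change in bond order. The transition state is early in all three paths.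

The comparison of the three paths can now be made. Path 3 is favoured over path 1, of the paths computed, and the barrier in electronic energy above the separated molecules at ωB97M-V/def2-TZVP//B3LYP-D3(BJ)/def2-SVP in the gas phase of path 3 lies 1.4 kcal/mol below that of path 1. Beside path 2, the barrier in electronic energy above the separated molecules at ωB97M-V/def2-TZVP//B3LYP-D3(BJ)/def2-SVP in the gas phase of path 3 lies 2.8 kcal/mol below that of path 2. The series covers a range of 2.8 kcal/mol between the lowest and the highest value of the barrier in electronic energy above the separated molecules at ωB97M-V/def2-TZVP//B3LYP-D3(BJ)/def2-SVP in the gas phase in the series. The optimisation that located these structures comes with a barrier on path 3 of -0.1 kcal/mol in electronic energy above the separated molecules at B3LYP-D3(BJ)/def2-SVP in the gas phase, a barrier on path 1 of 1.1 kcal/mol in electronic energy above the separated molecules at B3LYP-D3(BJ)/def2-SVP in the gas phase and a barrier on path 2 of 2.7 kcal/mol in electronic energy above the separated molecules at B3LYP-D3(BJ)/def2-SVP in the gas phase.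

The last quantity concerns the three products. In rising order of the reaction energy in electronic energy between the separate, relaxed molecules of the two sides at ωB97M-V/def2-TZVP//B3LYP-D3(BJ)/def2-SVP in the gas phase: path 1, -63.8 kcal/mol; path 2, -61.7 kcal/mol; path 3, -58.4 kcal/mol. Does the reaction energy go along with the barrier here?

Among the three paths, in two of the three pairs that differ in both, the lower barrier in electronic energy above the separated molecules at ωB97M-V/def2-TZVP//B3LYP-D3(BJ)/def2-SVP in the gas phase goes with the higher reaction energy between the separate, relaxed molecules of the two sides, in the other one with the lower: the two do not go one way together.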